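`O=[C:3]([N:2]=[N+:9]=[N-:5])[C:4]1(c2ccccn2)CCC1>>[N:5]#[N:9].O=[C:3]=[N:2][C:4]1(c2ccccn2)CCC1`

`O=[C:3]([N:2]=[N+:9]=[N-:5])[C:4]1(c2ccncc2)CCC1>>[N:5]#[N:9].O=[C:3]=[N:2][C:4]1(c2ccncc2)CCC1`

The pair shown is made of two reactions of a single class: from left to right as drawn, a Curtius rearrangement each time.

Both reactions share one framework: in the 2-pyridyl member and in the 4-pyridyl member alike, C4 is a carbon of a four-membered carbocycle. On the left-hand side of each reaction stands a single molecule, an acyl azide, in which C4 carries the carbonyl carbon C3 and C3 carries the three-nitrogen chain N2, N9, N5. On the right-hand side stand two molecules. One is dinitrogen, made up of N5 and N9. The other is an isocyanate, in which C4 carries N2, N2 carries C3, and C3 carries the oxygen.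

In both members, the right-hand side has a bond that is absent on the left-hand side, C4-N2. Two bonds of the left-hand side are gone, C4-C3 and N2-N9. C3-N2 rises to a double bond. N9-N5 is drawn double in the azide and triple in dinitrogen.

The one group changed is the pyridyl ring, and on both sides of each reaction it stands on C4, an atom whose bonds change. In the 2-pyridyl member the ring is attached through the carbon next to the ring nitrogen, which places that nitrogen two bonds from C4. In the 4-pyridyl member it is attached through the carbon opposite the ring nitrogen, which places that nitrogen four bonds from C4.

Neither the kind of energy nor the level changes: each number is an electronic reaction energy at B3LYP-D3(BJ)/def2-SVP; reaction energies are ranked with their signs, the more negative being the lower, and not ranked at 1.0 kcal/mol or less apart; one definition serves both members: right-hand side less left-hand side, taken between the separate, relaxed molecules of the two sides; the structures of reactants and products were optimised once, in the gas phase, and both media use them.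

In the gas phase, -46.3 kcal/mol is computed as the reaction energy of the 2-pyridyl member, -43.5 kcal/mol as that of the 4-pyridyl member; the difference comes to 2.8 kcal/mol, and the lower value belongs to the 2-pyridyl member.

Taken in a conductor-like polarizable continuum model of acetonitrile, the reaction energy is -45.0 kcal/mol in the 2-pyridyl member's case and -43.1 kcal/mol in the 4-pyridyl member's: a difference of 1.9 kcal/mol, and the 2-pyridyl member lies lower.

The difference, the 4-pyridyl member's reaction energy less the 2-pyridyl member's, is what a formal exchange would cost or give: the 4-pyridyl member's reaction forwards together with the 2-pyridyl member's backwards.

Putting the conductor-like model of acetonitrile in place of the gas phase shifts the 2-pyridyl member's reaction energy by +1.3 kcal/mol and the 4-pyridyl member's by +0.4 kcal/mol; the difference between the two changes by 0.9 kcal/mol, from +2.8 kcal/mol to +1.9 kcal/mol.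

For 297 pairs from 203 reactions of the class, 0.4 kcal/mol is the median size of a difference's change, 0.6 kcal/mol that of a reaction energy's shift; in eight pairs out of ten the change is 0.9 kcal/mol or less; a lower member can be named in the gas phase in 148 pairs: in the conductor-like model of acetonitrile the same member is lower in 124, the other in none, and the call is too close in 24; this pair is part of that count.

If the pair is a new one of this class, the difference in the conductor-like model of acetonitrile can be put equal to the one in the gas phase, a rule that is off by 0.9 kcal/mol or less eight times out of ten; in 124 of the 148 ranked pairs the lower member stays the same; the 0.4 kcal/mol of a difference compares with 0.6 kcal/mol for a reaction energy on its own: larger, though not double; the 0.9 kcal/mol reflects how the differences scatter, not how accurate the continuum model is.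

In this pair the difference changes by 0.9 kcal/mol, within the rule's 0.9 kcal/mol; and the 2-pyridyl member keeps the lower reaction energy from the gas phase to the conductor-like model of acetonitrile.

How often such an estimate holds was counted on some computed cases of the class; for further cases it may hold less often.

For steps of this kind the more reliable ωB97M-V/def2-TZVP puts the gas-phase reaction energy about 9 kcal/mol lower than B3LYP-D3(BJ)/def2-SVP does.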